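What did the forecaster have in hand, and what was missing? It had the drawn structures, the two bonds that change and the question; it had no energy, no distance and no bond order. The reactant is `[H]/N=[C:9](/C)[C:6](=C)/[N:8]=C(\C)O` and the product is `[H]/N=[C:9](C)\[N+:8](=C(\C)O)[C-:6]=C`. In the reactant C9 is bonded to C6, and C6 is bonded to N8. C6-C9 breaks and C9-N8 forms, so C9 moves from one atom to its neighbour, and the three reacting atoms make a ring of three at the transition state. As drawn, the reactant carries no formal charge, while the product has a positive formal charge on N8 and a negative one on C6.

From that the forecaster reasoned that the negative charge left on C6 would find no group to spread into. It reasoned that a neutral molecule would be turned into a charge-separated one with nothing outside to steady it. The product should then lie well above the reactant, and the transition state was expected to look like the product. For the barrier the forecaster expected the size it associated with uncatalysed shifts from carbon to nitrogen that separate charge. For the geometry it pictured the old bond as strongly stretched, and it pictured the new bond as somewhat longer than an ordinary single bond between these atoms.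

What has to be known to begin with is where C9 stands at the saddle point. For the new bond the calculation gives a C9-N8 distance of 1.61 Å at the transition state, to be set beside a C9-N8 distance of 1.47 Å at the product end of the path. On this length: the blind forecast of 1.70 Å for C9-N8 at the transition state is 0.09 Å longer than the calculated value and counts as a hit. For the old bond the reference is a C6-C9 distance of 1.51 Å at the reactant end of the path, and the calculation gives a C6-C9 distance of 1.90 Å at the transition state. On this length: the forecast of 1.95 Å for C6-C9 is 0.05 Å longer than the calculated value and counts as a hit.

Distances alone do not tell how much bonding remains. A convention is needed here: by bond order is meant the Wiberg bond order in the IAO basis, by charge the IAO charge, at B3LYP-D3(BJ)/def2-SVP. The calculation then gives a C9-N8 bond order of 0.64 at the transition state and a C6-C9 bond order of 0.44. Counted against the product values, C9-N8 has covered 70% of the way to its product bond order, and C6-C9 has covered 57% of the way to its product bond order. On average, the two forming and breaking bonds have made 63% of their change in bond order on average, and the calculation gives a synchronicity of 0.89 at the transition state. As for the course of the path, along the path the bonds change in one stage. On the position of the saddle point: the blind forecast that the transition state would be late holds: the transition state is late.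

Where does the charge go on the way there? On the carbon that is left, the calculation gives 0.08 e on C6 at the reactant end of the path and -0.10 e on C6 at the transition state. On the nitrogen it gives -0.30 e on N8 at the reactant end of the path and -0.13 e on N8 at the transition state. On the migrating carbon it gives 0.18 e on C9 at the reactant end of the path and 0.28 e on C9 at the transition state.

Now the energies, and with them the question of how they are counted: unless something else is named, an energy here is an electronic energy at ωB97M-V/def2-TZVP on geometries from B3LYP-D3(BJ)/def2-SVP in the gas phase, and a barrier is counted from the minimum at the reactant end of the path. How high does the product end lie? The calculation gives a reaction energy in electronic energy between the minima at the two ends of the path at ωB97M-V/def2-TZVP//B3LYP-D3(BJ)/def2-SVP in the gas phase that comes to 59.2 kcal/mol. Does the height of the saddle point hang on the functional? Two other functionals on the same geometries give a barrier in electronic energy above the minimum at the reactant end of the path at B3LYP-D3(BJ)/def2-SVP in the gas phase that comes to 79.5 kcal/mol and a barrier in electronic energy above the minimum at the reactant end of the path at M06-2X/def2-TZVP//B3LYP-D3(BJ)/def2-SVP in the gas phase that comes to 81.5 kcal/mol. The reference calculation gives a barrier in electronic energy above the minimum at the reactant end of the path at ωB97M-V/def2-TZVP//B3LYP-D3(BJ)/def2-SVP in the gas phase that comes to 83.7 kcal/mol. On the barrier: the blind forecast of 52.0 kcal/mol for the barrier in electronic energy above the minimum at the reactant end of the path at ωB97M-V/def2-TZVP//B3LYP-D3(BJ)/def2-SVP in the gas phase lies 31.7 kcal/mol under the calculated value.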